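I start with what is drawn. The reactant is `CCC[C@H:6]([CH3:9])[S@:1](C)=[O:5]`. S1 carries a methyl group, the oxygen O5 and the carbon C6. C6 is a stereocentre with a propyl chain, a hydrogen, and the methyl carbon C9. H9 is one of the hydrogens on C9. So C9 sits next to C6, and C6 sits next to S1, which holds O5.

Now the products: `CCC[CH:6]=[CH2:9]` and `C[S:1][OH:5]`. I read off the bond changes. H9-O5 forms. H9-C9 breaks. C6-S1 breaks. C9-C6 rises to a double bond, and S1-O5 drops to a single bond. The hydrogen goes from carbon to the oxygen on sulfur, the sulfur fragment leaves C6, and an alkene with a terminal methylene end remains.

My questions are these. Where on the path does the transition state lie? Does the hydrogen leave C9 while it arrives at O5, or is there a gap between the two events? How high is the barrier?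

I need conventions, and I fix them now. For the bonds, bond orders are Wiberg bond orders in the IAO basis. For the energies, what follows is electronic energy at B3LYP-D3(BJ)/def2-SVP in the gas phase wherever nothing else is named, with each barrier counted from the minimum at the reactant end of the path.

I walk the path from the reactant end. I look at the distance from H9 to O5, at the bond that still holds H9 on C9, and at the link between C6 and S1. Here is the start of the stretch: 3% into the stretch of the path in which the bonds change, the electronic energy at B3LYP-D3(BJ)/def2-SVP in the gas phase stands at 5.1 kcal/mol above the minimum at the reactant end of the path; H9-O5 is 1.98 Å long (bond order 0.05), H9-C9 is 1.11 Å long (0.90), C6-S1 is 2.01 Å long (0.76).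

Next I want the top. Where does it stand? In the calculation, the transition state comes at 52% of the stretch of the path in which the bonds change. How do the three bonds compare there? At that place H9-O5, H9-C9 and C6-S1 are about equally far along at the transition state.

Then the hydrogen itself. It has two partners, C9 and O5, and I ask how its two bonds are timed. The computed path says that along the path H9-C9 and H9-O5 change together. Is there any pause on the way? I find that along the path the bonds change in one stage.

I move on to the product side. What to look at now: who holds H9, and how things stand between the sulfur fragment and C6. Past the top, 76% into the stretch of the path in which the bonds change, the electronic energy at B3LYP-D3(BJ)/def2-SVP in the gas phase stands at 13.8 kcal/mol above the minimum at the reactant end of the path; H9-O5 is 1.00 Å long (bond order 0.75), H9-C9 is 1.78 Å long (0.11), C6-S1 is 2.66 Å long (0.12).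

What remains is the height of the climb. The path's own top corresponds to a 23.2 kcal/mol barrier in electronic energy above the minimum at the reactant end of the path at B3LYP-D3(BJ)/def2-SVP in the gas phase. On the same geometries, the second level of theory yields a 35.3 kcal/mol barrier in electronic energy above the minimum at the reactant end of the path at ωB97M-V/def2-TZVP//B3LYP-D3(BJ)/def2-SVP in the gas phase.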